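In `CC1C[CH2:7][C:4]1=O.C[CH:8]=[CH2:2]>>CC1C[CH2:7][CH:8](C)[CH2:2][C:4]1=O` the bonds to make and break are these: C8-C7 forms, C2-C4 forms, C7-C4 breaks, and C8-C2 drops to a single bond. What is called its class here: steps of two public data sets, computed anew, whose bonds form, break and change in order between the same elements and in the same pattern as this one's. The ketone `CC1C[CH2:7][C:4]1=O` is a cyclobutanone, a ring of four carbons. Its ring runs from the carbonyl carbon C4 to the methylene carbon C7, on to an unlabelled methylene carbon, then to an unlabelled methine carbon that bears a methyl group and closes the ring at C4. C4 therefore carries the carbonyl oxygen and has two ring neighbours: C7 and the methyl-bearing methine carbon. C7 carries two hydrogens, and its ring neighbours are C4 and the unlabelled methylene carbon. The bond C7-C4 is a ring bond between the carbonyl carbon and a methylene carbon. The alkene `[CH2:2]=[CH:8]C` is propene, with its double bond between C8 and C2. C8 carries one hydrogen and a methyl group, and C2 is the terminal methylene carbon with two hydrogens. As the labels pair them, C7 is joined to the methyl-bearing alkene carbon C8, and C4 to the terminal alkene carbon C2. At the saddle point the reacting atoms C4, C7, C8 and C2 form a ring of four atoms. The product `C[CH:8]1[CH2:7]CC(C)[C:4](=O)[CH2:2]1` is a cyclohexanone, with a ring of six carbons in which C8 and C2 stand between C7 and C4. C4 remains the carbonyl carbon, now with C2 as a ring neighbour, and C8 now bears its methyl group and one hydrogen between C7 and C2. Electronic energies in the gas phase, barriers from the separated molecules; both levels on geometries from B3LYP-D3(BJ)/def2-SVP. From B3LYP/def2-SVP to B3LYP-D3(BJ)/def2-SVP this step's barrier goes from 59.1 kcal/mol to 51.2 kcal/mol: by -7.9 kcal/mol. Of its class 189 steps are computed alike: for them that move has a median of -7.1 kcal/mol, and eight of ten lie between -8.6 kcal/mol and -5.6 kcal/mol: this step lies inside that span. What to allow for on a next step of this class computed alike: 1.5 kcal/mol around the barrier at B3LYP/def2-SVP with the class's median added, as in eight of ten or more of these steps. On this step itself 59.1 kcal/mol with the median added gives 52.0 kcal/mol, 0.8 kcal/mol from the 51.2 kcal/mol at B3LYP-D3(BJ)/def2-SVP: within that allowance; with nothing added the two barriers lie 7.9 kcal/mol apart; this step is itself among the 189 steps counted.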